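A: Start and end share every atom and every bond, and one drawing serves for both: `c1(cc([c:5]([NH:8][C:2](=[O:4])[c:7]2c(nc(s2)Br)C)[cH:6]c1)[N:3]1CCN(c2cnccn2)CC1)C(C)C`.

B: The motion is a turn around the carbon-nitrogen bond of an N-aryl amide. The bond in question, C2-N8, joins the carbonyl carbon to the amide nitrogen.

A: On the carbon side, C2 carries O4 and is bonded to C7, a member of a five-membered thiazole ring. C7 sits between the ring sulfur and the carbon holding a methyl group, and a bromine sits on the carbon between sulfur and ring nitrogen.

B: On the nitrogen side, N8 carries H8 and C5, a member of a benzene ring. The ring carbon on one flank of C5 holds a piperazine through N3, and C6 on the other flank holds hydrogen. An isopropyl group sits opposite C5, and the far piperazine nitrogen holds a pyrazine ring.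

A: Both geometries and energies were obtained with the neural network potential OrbMol v2. Which atom faces O4 at each end?

B: C5 and H8 trade places: C5 is on the side of O4 at the outset, H8 at the finish.

A: How do the torsions run?

B: The torsion O4-C2-N8-H8 moves from about 170° through 63° at the top to about -5°. The dihedral angle O4-C2-N8-C5 is about 0° at the outset, -62° at the top and about -165° at the finish. At the top C5 and H8 straddle the carbonyl plane and lean toward O4.

A: What happens along the turning bond and the carbonyl?

B: At the outset C2-N8 is 1.36 Å, at the top 1.44 Å, at the finish 1.37 Å. C2-O4 goes from 1.22 Å at the outset to 1.21 Å at the top and to 1.22 Å at the finish.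

A: Does N8 keep its shape along the way?

B: At the top the sum of the three bond angles at N8 comes to about 335°; it is 360° at the outset and 357° at the finish.

A: Does H8 stay beside the piperazine nitrogen?

B: The contact H8···N3 comes to 2.2 Å at the top, against 2.2 Å at the outset and 3.3 Å at the finish.

A: Do the neighbouring bonds stay still?

B: C7-C2 turns as well on the way. N8-C5 turns as well on the way. The departure from flat about N8-C5 reads about 60° at the top, against about 25° at the outset and about 70° at the finish.

A: What stands behind these numbers?

B: The potential approximates ωB97M-V with def2-TZVPD.

A: What does the climb cost?

B: Values are gas-phase electronic energy, measured from the starting minimum. The step carries a barrier of 12.2 kcal/mol. The path was traced from a single starting conformer.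

A: And the far minimum?

B: The second minimum sits 3.8 kcal/mol above the first. The profile also holds 8.4 kcal/mol for the reverse step.

A: Is this the lone route for the bond?

B: Only one of the two paths over the top was computed.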